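`C[n:2]1[n:9][n:5][c:8](-c2ccco2)[n:3]1`

The groups at the reacting atoms, as drawn: a methyl group on N2 and a furan ring on C8, bonded through the furan carbon next to its oxygen, in `C[n:2]1[n:9][n:5][c:8](-c2ccco2)[n:3]1>>C[N-:2][N+:3]#[C:8]c1ccco1.[N:9]#[N:5]`. The step drawn here, read from left to right, is a loss of dinitrogen from a 2-substituted tetrazole to a nitrile imine. The reactant's central ring has five members, four nitrogens and one carbon, in the sequence N2, N9, N5, C8, N3 and back to N2. N9, N5 and N3 carry no substituent. Two ring bonds break, C8-N5 and N2-N9, and they lie on opposite sides of the N9-N5 unit. That unit leaves as dinitrogen, with N9 and N5 drawn joined by a triple bond. The other product is an open chain that runs from the methyl group through N2 and N3 to C8 and on to the furan ring. In that chain, N2 is drawn with a negative formal charge and N3 with a positive one. N2-N3 is drawn as a single bond and C8-N3 as a triple bond. A solvent model enters by single points alone, on the geometries optimised in the gas phase; the barriers told here are electronic energies, all at B3LYP-D3(BJ)/def2-SVP; every barrier is taken from the reactant at its lowest located minimum. From the gas phase to a conductor-like polarizable continuum model of acetonitrile this step's barrier goes from 43.7 kcal/mol to 47.1 kcal/mol: a change of +3.4 kcal/mol. Among the steps counted for the class, 274 in all, the shifts centre on a median of +3.0 kcal/mol, with eight of ten inside +1.0 kcal/mol to +3.6 kcal/mol; this step belongs to those counted and lies within that span. Should a further step of the class come up, the barrier in the gas phase plus 3.0 kcal/mol serves as the estimate of the one in the conductor-like model of acetonitrile, in most cases within 2.0 kcal/mol, the span's greatest distance from the median; such a margin leaves the continuum model's own error aside; more than half of the median shift is margin here (2.0 kcal/mol of 3.0 kcal/mol): the direction carries to a further step, the size much less so. Worked through for this step, 43.7 kcal/mol plus 3.0 kcal/mol equals 46.7 kcal/mol, beside 47.1 kcal/mol computed in the conductor-like model of acetonitrile, so that 0.4 kcal/mol lies between the two, inside the margin; without the 3.0 kcal/mol of the rule the gap is 3.4 kcal/mol.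

How often such an estimate holds was counted on some computed cases of the class; for further cases it may hold less often.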